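`C[C:6](C)=[CH2:4].[H]/N=[CH:7]\[C:1](C)(O)[OH:5]`

A ring of six reacting atoms, C1, O5, H5, C4, C6 and C7, stands at the saddle point of the reaction `C[C:6](C)=[CH2:4].[H]/N=[CH:7]\[C:1](C)(O)[OH:5]>>C[C:1](O)=[O:5].[H]/N=[CH:7]\[C:6](C)(C)[CH3:4]`. In the drawn reactants, C1 carries a methyl group, a hydroxyl group, O5 with its hydrogen H5, and C7, which is doubly bonded to nitrogen; C6 carries two methyl groups and is doubly bonded to the methylene end C4. Across the ring, H5 passes from O5 to C4: C4-H5 forms and H5-O5 breaks. C7 passes from C1 to C6: C6-C7 forms and C7-C1 breaks. C1-O5 rises to a double bond and C6-C4 drops to a single bond. The products are `CC(=O)O` and `[H]/N=C\C(C)(C)C`.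

The saddle point and the minima on both sides were optimised at B3LYP-D3(BJ)/def2-SVP in gas phase; each other level named below is a single point on those geometries. How high does the saddle point stand above the two reactants? How far does that number differ from level to level? For every energy below, barriers are counted from the separated molecules; unless something else is named they are given in electronic energy, in the gas phase, at B3LYP-D3(BJ)/def2-SVP.

At B3LYP-D3(BJ)/def2-SVP, in electronic energy, the D3(BJ) dispersion term lowers the barrier, counted from the separated molecules, by 8.9 kcal/mol. What does M06-2X/def2-TZVP make of the same structures? Set against B3LYP-D3(BJ)/def2-SVP, M06-2X/def2-TZVP//B3LYP-D3(BJ)/def2-SVP raises the barrier, counted from the separated molecules, by 13.6 kcal/mol, both in electronic energy in the gas phase. And what does ωB97M-V/def2-TZVP make of them? Set against B3LYP-D3(BJ)/def2-SVP, ωB97M-V/def2-TZVP//B3LYP-D3(BJ)/def2-SVP raises the barrier, counted from the separated molecules, by 13.3 kcal/mol, both in electronic energy in the gas phase.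

Now the barriers themselves. In the calculation, with the saddle point and the minima on both sides kept as optimised at B3LYP-D3(BJ)/def2-SVP, the barrier in electronic energy above the separated molecules in the gas phase comes to 50.6 kcal/mol at B3LYP-D3(BJ)/def2-SVP, 59.5 kcal/mol at B3LYP/def2-SVP, 64.2 kcal/mol at M06-2X/def2-TZVP and 63.9 kcal/mol at ωB97M-V/def2-TZVP.

What remains is the energy of the whole step. For the geometry's own level, the calculation gives a reaction energy of -28.8 kcal/mol in electronic energy between the separate, relaxed molecules of the two sides at B3LYP-D3(BJ)/def2-SVP in the gas phase. Next comes a reaction energy of -27.7 kcal/mol in electronic energy between the separate, relaxed molecules of the two sides at B3LYP/def2-SVP//B3LYP-D3(BJ)/def2-SVP in the gas phase. The third value is a reaction energy of -26.2 kcal/mol in electronic energy between the separate, relaxed molecules of the two sides at M06-2X/def2-TZVP//B3LYP-D3(BJ)/def2-SVP in the gas phase. The fourth value is a reaction energy of -27.8 kcal/mol in electronic energy between the separate, relaxed molecules of the two sides at ωB97M-V/def2-TZVP//B3LYP-D3(BJ)/def2-SVP in the gas phase.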